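How far along its path does the saddle point of this step lie, and where does that stand among the steps of its class? The groups at the reacting atoms stand in the drawing itself: `O=c1o[cH:1][cH:6][cH:3][cH:4]1.C[C:2](CO)=[CH2:5]>>C[C@@:2]1(CO)[C@@H:4]2C(=O)O[C@@H:1]([CH:6]=[CH:3]2)[CH2:5]1`. In the pyrone, `O=c1o[cH:1][cH:6][cH:3][cH:4]1`, C1 carries one hydrogen and is bonded to the ring oxygen, and C4 carries one hydrogen and is bonded to the carbonyl carbon of the ring. C6 and C3, the two carbons between C1 and C4, each carry one hydrogen and no other group. This ring has six members: one oxygen, the carbonyl carbon, and four carbons that each bear one hydrogen. In the alkene, `C[C:2](CO)=[CH2:5]`, C2 carries a methyl group and a hydroxymethyl group and has no hydrogen, while C5 is a methylene end. The double bond of this molecule joins C2 and C5, and the hydroxyl oxygen sits on the carbon of the hydroxymethyl group, one atom away from C2. The product is `C[C@@:2]1(CO)[C@@H:4]2C(=O)O[C@@H:1]([CH:6]=[CH:3]2)[CH2:5]1`.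

As drawn, from left to right, this step is a Diels-Alder reaction of a 2-pyrone with an alkene.

Two bonds form. C4-C2 forms between the ring carbon next to the carbonyl carbon and the alkene carbon that bears the methyl and hydroxymethyl groups. C1-C5 forms between the ring carbon next to the ring oxygen and the methylene end. No bond breaks as drawn. C2-C5 drops to a single bond. In the pyrone, C6-C1 drops to a single bond, C4-C3 drops to a single bond, and C3-C6 rises to a double bond. In the product, C1 and C4 are joined by three bridges of two atoms each: C6 and C3, with their double bond; C5 and C2; and the ring oxygen with the carbonyl carbon, which keeps its ester group intact. C2 now has four carbon neighbours: the methyl carbon, the hydroxymethyl carbon, C4 and C5. C1 keeps its hydrogen and its bond to the ring oxygen, C4 keeps its hydrogen and its bond to the carbonyl carbon, and C5 stands as a methylene group between C1 and C2.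

At B3LYP-D3(BJ)/def2-SVP in the gas phase: electronic energies, counted from the complex of the two partners; a bond's progress is the share made of its change in Wiberg bond order between the path's two ends. 23.2 kcal/mol up to the saddle point, -16.0 kcal/mol from end to end of the path. The saddle point has C4-C2 at 2.56 Å (bond order 0.24) and C1-C5 at 1.99 Å (bond order 0.51). There the two forming bonds have come 39% of their way on the mean; in its class, 181 steps computed alike, the median is 40% and eight of ten lie between 37% and 43%: this step lies inside that span. These steps split at their median reaction energy, -14.4 kcal/mol: the more downhill half has its saddle points at a median of 40%, the other half at 41%: within a point of each other: in this class the two halves do not part; this step is of the more downhill half. Beside two other classes computed alike, from the most downhill on, each with its median reaction energy and the median of how far the bonds have come at its saddle points: 3,936 steps of the kind a Diels-Alder reaction: -35.1 kcal/mol, 35%; this step's own class, 181 steps: -14.4 kcal/mol, 40%; 92 steps of the kind an uncatalysed transfer of two hydrogens from an alcohol to an imine: +4.0 kcal/mol, 51%. A next step of this step's class has 3 points to allow for around the class's median: eight of ten or more of its steps keep within that. This step's reaction energy is better taken from ωB97M-V/def2-TZVP, which on the same geometries gives -23.0 kcal/mol. At ωB97M-V/def2-TZVP the median reaction energy for this step's class would be about -21 kcal/mol in place of -14.4 kcal/mol.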